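How high is the barrier of the step `c1c(nc(NCC2CCOCC2)c(c1)F)-c1c(cnc([c:1]1)N(C([C@@H]1CCCNC1)=O)C[CH:2]=[CH2:4])Cl>>[CH:2]1[CH2:4][c:1]2c(-c3nc(NCC4CCOCC4)c(F)cc3)c(Cl)cnc2N(C(=O)[C@H]2CNCCC2)C1`, and how long is C4-C1 at its transition state?

C1 is a ring carbon of a pyridine ring, drawn as a radical centre. Its two ring neighbours are the carbon bearing the amide nitrogen and the carbon bearing a second pyridine ring. The same amide nitrogen carries an allyl group, in which C2 is the inner alkene carbon and C4 the methylene end. C4-C1 forms and C4-C2 turns into a single bond. The product is drawn with the radical centre on C2. In kind, the step is a closure of a six-membered ring by an aryl radical onto an allyl group.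

The forecaster reasoned that a strong bond from an aromatic carbon to an alkyl carbon would replace a weak pi bond. It expected an early transition state with a small intrinsic barrier. It thought the chlorine and the ring nitrogen would slightly aid attack on the alkene. The forecaster argued that the tether would raise the barrier above that of an intermolecular addition. The three-atom link would have to bend, and the alkene would meet the radical orbital at a less than ideal angle. The forecaster concluded that the forming bond would remain long.

Geometry answers the second half of the question: the computed structure has C4-C1 of length 2.33 Å at the transition state, with a C4-C2 distance of 1.34 Å in the transition structure. For reference, the computation finds C4-C2 of length 1.32 Å in the path's first minimum, C4-C1 at 1.51 Å at the product end of the path and C4-C2 at 1.49 Å in the path's last minimum. The blind guess of 2.32 Å for C4-C1 in the transition state is 0.01 Å shorter than the calculated value.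

The height of the barrier remains. OrbMol v2 (a neural network potential) produced structures and energies. Energies are gas-phase electronic energy, measured from the reactant-side minimum. The climb comes out as a barrier of 4.3 kcal/mol. The blind forecast of 8.5 kcal/mol for the barrier lies 4.2 kcal/mol over the calculated value. The balance of the step is a reaction energy of -40.5 kcal/mol, from start to end of the path. The path began from a single starting conformer. The potential imitates ωB97M-V with def2-TZVPD.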